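An acetyl group on one nitrogen and a side chain on the other sit next to the part that moves in this compound: `C1(N=C(S[C@]21CC[C@H](C)CC2)NC[CH2:6][N:3]1[CH2:5][CH2:1][N:4]([C:9]([CH3:8])=O)[CH2:7][CH2:2]1)(C)C`. The origin of both energies and geometries is a neural network potential, OrbMol v2. The moving part is the ring itself, C1-C5-N3-C2-C7-N4, with its nitrogens N3 and N4 facing each other across it. On N4 hangs the acetyl group: the carbonyl carbon C9 carries the oxygen and the methyl C8, and C9-N4 is the amide bond of the compound. On N3 hangs C6, the first carbon of an ethylene link that runs out to an amino nitrogen and on to a thiazoline ring. That ring bears a carbon with paired methyl groups and shares its spiro carbon with a methylcyclohexane. The ring carbons C1, C5, C2 and C7 carry only hydrogens, which leaves the two nitrogens as the only substituted corners.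

The drawing leaves several things open. Which way does the chain on N3 point at the start, and what shape does the ring reach when it folds? Does N3 keep its pyramid along the way, and does the amide at N4 stay flat at the top? What does the fold cost, and where does it stop?

The step is a piperazine ring moving out of its chair. C6 on N3 is equatorial in the starting chair. A chair stands at the start and a twist-boat at the end. In the chair the angle sum at N3 is about 335°, at the saddle point 333°, in the twist-boat about 335°. The departure from flat about C9-N4 measures about 0° at the saddle. The potential approximates ωB97M-V with def2-TZVPD. Now for the energy of the fold. The zero is the starting minimum, in gas-phase electronic energy. From the chair, the ring makes a climb of 4.7 kcal/mol to the saddle point. The barrier is that of one initial conformer. The step ends 2.6 kcal/mol above its start, and the twist-boat faces a return barrier of 2.1 kcal/mol. The step stops short of the other chair, which was left out.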